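We begin with what stands on the board: `C/[N+:8]([CH2-:1])=[CH:10]/[C:4](C)=[O:2].C[C:5]#[C:6]C=O>>C[N:8]1[CH2:1][C:5](C)=[C:6](C=O)[C@H:10]1[C:4](C)=[O:2]`.

At first sight the forecaster reasoned that the bare methylene end C1 should be the more nucleophilic terminus. It reasoned that C10 should be less reactive because its charge would spread into the acetyl group.

The step drawn here, read from left to right, is a 1,3-dipolar cycloaddition of an azomethine ylide to an alkyne.

Partner A is `[CH2-:1]/[N+:8](C)=[CH:10]\[C:4](C)=[O:2]`, which bears C1, O2, C4, N8 and C10, and partner B is `C[C:5]#[C:6]C=O`, which bears C5 and C6.

Let us read the drawing slowly. Partner A carries a methyl group on N8 and an acetyl group on C10, with O2 on the acetyl carbon C4. Partner B carries a methyl group on C5 and an aldehyde on C6. Two bonds form, C1-C5 and C10-C6. The triple bond between C5 and C6 ends up as the ring double bond, and the N8-C10 double bond drops to a single bond. The drawn product holds a five-membered ring with one nitrogen in it.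

Now back to the forecaster's line of thought. The forecaster thought that C5 would be the electrophilic site, since the aldehyde should pull electron density through C6. It concluded that C1 and C5 should pair up and that this bond would be the more advanced one at the saddle point. It expected C10-C6 to trail at a greater distance. The forecaster argued that the acetyl group should make partner A less reactive and that bending the linear alkyne should raise the barrier. It argued that the aldehyde and the energy released in forming two sigma bonds should keep that barrier in check. In the forecaster's view a large release of energy and long forming bonds should put the transition state early.

So we turn to the optimised saddle point, and we start at the methylene end. The structure has a C1-C5 distance of 2.12 Å at the transition state. The forecast of 2.20 Å for C1-C5 came out 0.08 Å too long, which counts as a hit.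

Now the acetyl end of the ring. Here the calculation has a C10-C6 distance of 2.72 Å. The forecast of 2.60 Å for C10-C6 came out 0.12 Å too short, which counts as a hit.

For scale, let us write down a C1-C5 distance of 1.51 Å at the product end of the path and a C10-C6 distance of 1.52 Å.

How far have the two new bonds come at this point? The bond orders are of Wiberg's kind, in the IAO basis and the charges are IAO charges, at B3LYP-D3(BJ)/def2-SVP. The saddle point carries a C1-C5 bond order of 0.37 at the transition state and a C10-C6 bond order of 0.12. C1-C5 has made 36% of its change in bond order, and C10-C6 has made 12% of its change in bond order. On average the two forming bonds stand at 24% of their change in bond order. The blind forecast that the transition state would be early holds: the saddle point is early.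

What does the rest of the framework look like there? Along the old triple bond we find a C6-C5 bond order of 2.41 at the transition state, and on the methylene side of nitrogen we find a C1-N8 bond order of 1.33. In the acetyl arm the calculation has a C10-C4 bond order of 1.15 and a C4-O2 bond order of 1.70.

As for the sequence along the path, along the path C1-C5 changes before C10-C6. The path runs in one stage.

Which way does charge travel between the two molecules? Partner A has given up 0.22 e of charge at the transition state, and partner B has taken up 0.22 e of charge at the transition state. We can write the frontier orbitals next to that on the board. On the orbital side, the gap from the HOMO of partner B to the LUMO of partner A at B3LYP-D3(BJ)/def2-SVP, 6.1 eV, is larger than the gap from the HOMO of partner A to the LUMO of partner B at B3LYP-D3(BJ)/def2-SVP, 3.4 eV.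

That leaves the energy, and we need to fix our terms for it. Here the level is ωB97M-V/def2-TZVP//B3LYP-D3(BJ)/def2-SVP in the gas phase, energies are told in electronic energy and a barrier is measured from the separated molecules, save where something else is named. Over the whole step the calculation arrives at a -73.3 kcal/mol reaction energy at ωB97M-V/def2-TZVP//B3LYP-D3(BJ)/def2-SVP in the gas phase, in electronic energy, between the separate, relaxed molecules of the two sides.

Then we ask how high the climb to the saddle point is, and we read it from two starting points. One reading is an 11.5 kcal/mol barrier at ωB97M-V/def2-TZVP//B3LYP-D3(BJ)/def2-SVP in the gas phase, in electronic energy, above the complex of the two partners. The other reading is a 1.9 kcal/mol barrier at ωB97M-V/def2-TZVP//B3LYP-D3(BJ)/def2-SVP in the gas phase, in electronic energy, above the separated molecules. The blind forecast of 13.0 kcal/mol for the barrier in electronic energy above the separated molecules at ωB97M-V/def2-TZVP//B3LYP-D3(BJ)/def2-SVP in the gas phase came out 11.1 kcal/mol too high.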